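Question: for the addition of `C[C:9](=[O:10])C(F)(F)F` to `[O:1]=[C:6]=[CH:5][C:7](=[O:4])Br`, how high is the barrier, and how does the number depend on the level at which the energy is evaluated?

Answer. Two bonds have to be made: O4-C9 forms and C6-O10 forms. Nothing is broken outright; the other changes are changes of bond order. The labelled reaction is `Br[C:7]([CH:5]=[C:6]=[O:1])=[O:4].C[C:9](C(F)(F)F)=[O:10]>>C[C@:9]1(C(F)(F)F)[O:4][C:7](Br)=[CH:5][C:6](=[O:1])[O:10]1`. In the drawn reactant `Br[C:7]([CH:5]=[C:6]=[O:1])=[O:4]`, O4 is the oxygen of the acyl bromide group on C7, and C6 is the central carbon of the ketene unit, bound to C5 and O1. In `C[C:9](C(F)(F)F)=[O:10]`, C9 is the carbonyl carbon that carries the methyl and the trifluoromethyl group, and O10 is its oxygen. Joining O4 to C9 and C6 to O10 links the chain O4, C7, C5, C6 to the pair O10, C9, so a six-membered ring closes, as drawn in `C[C@@:9]1(C(F)(F)F)[O:10][C:6](=[O:1])[CH:5]=[C:7](Br)[O:4]1`. Along the way O4-C7 drops to a single bond, C7-C5 rises to a double bond, C5-C6 drops to a single bond and C9-O10 drops to a single bond. O1 stays outside the ring as a carbonyl oxygen on C6, and C9 becomes a stereocentre.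

What do these changes cost, and what do they return? The saddle point and the minima on both sides were optimised once, at B3LYP-D3(BJ)/def2-SVP; every other level is a single point on those structures. As a convention, what follows is electronic energy at B3LYP-D3(BJ)/def2-SVP in the gas phase wherever nothing else is named, with each barrier counted from the separated molecules. The geometry's own level yields a barrier of 2.1 kcal/mol in electronic energy above the separated molecules at B3LYP-D3(BJ)/def2-SVP in the gas phase. For the balance of the step it yields a reaction energy of -19.7 kcal/mol in electronic energy between the separate, relaxed molecules of the two sides at B3LYP-D3(BJ)/def2-SVP in the gas phase.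

Which number appears with another basis set under the same functional and dispersion term? The calculation finds a barrier of 2.2 kcal/mol in electronic energy above the separated molecules at B3LYP-D3(BJ)/6-31G(d)//B3LYP-D3(BJ)/def2-SVP in the gas phase. Against the starting level, going from B3LYP-D3(BJ)/def2-SVP to B3LYP-D3(BJ)/6-31G(d)//B3LYP-D3(BJ)/def2-SVP, in electronic energy in the gas phase, moves the barrier, counted from the separated molecules, by 0.1 kcal/mol, which counts as about the same. With the dispersion term left out comes a barrier of 8.3 kcal/mol in electronic energy above the separated molecules at B3LYP/6-31G(d)//B3LYP-D3(BJ)/def2-SVP in the gas phase. Here going from B3LYP-D3(BJ)/def2-SVP to B3LYP/6-31G(d)//B3LYP-D3(BJ)/def2-SVP, in electronic energy in the gas phase, raises the barrier, counted from the separated molecules, by 6.2 kcal/mol. The next basis set in the series brings a barrier of 7.8 kcal/mol in electronic energy above the separated molecules at B3LYP-D3(BJ)/def2-TZVP//B3LYP-D3(BJ)/def2-SVP in the gas phase. In this case going from B3LYP-D3(BJ)/def2-SVP to B3LYP-D3(BJ)/def2-TZVP//B3LYP-D3(BJ)/def2-SVP, in electronic energy in the gas phase, raises the barrier, counted from the separated molecules, by 5.7 kcal/mol, and the balance comes out as a reaction energy of -10.8 kcal/mol in electronic energy between the separate, relaxed molecules of the two sides at B3LYP-D3(BJ)/def2-TZVP//B3LYP-D3(BJ)/def2-SVP in the gas phase.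

What of the other functionals? One of them leads to a barrier of 0.7 kcal/mol in electronic energy above the separated molecules at PBE0-D3(BJ)/def2-SVP//B3LYP-D3(BJ)/def2-SVP in the gas phase. For it, going from B3LYP-D3(BJ)/def2-SVP to PBE0-D3(BJ)/def2-SVP//B3LYP-D3(BJ)/def2-SVP, in electronic energy in the gas phase, lowers the barrier, counted from the separated molecules, by 1.4 kcal/mol. The remaining level has a barrier of 10.3 kcal/mol in electronic energy above the separated molecules at ωB97X-D/def2-TZVP//B3LYP-D3(BJ)/def2-SVP in the gas phase. Finally, going from B3LYP-D3(BJ)/def2-SVP to ωB97X-D/def2-TZVP//B3LYP-D3(BJ)/def2-SVP, in electronic energy in the gas phase, raises the barrier, counted from the separated molecules, by 8.3 kcal/mol. Outside that comparison, ωB97M-V/def2-TZVP, which benchmarks usually find more accurate, gives this step a reaction energy of -19.3 kcal/mol on the same geometries. ωB97M-V/def2-TZVP also gives this step a barrier of 7.6 kcal/mol, though there it is not clearly the better level.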